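One bond has to be made and one broken in `C[C:8](=O)[O:2]/[C:6](C)=[C:4](/c1ccncc1)[C:5](C(F)(F)F)=[O:1]>>C[C:8](=O)[O:1]/[C:5](C(F)(F)F)=[C:4](/c1ccncc1)[C:6](C)=[O:2]`: O1-C8 forms and O2-C8 breaks, as the acetyl carbon C8 passes from O2 to O1. The reactant is an acetate of an enol. Its oxygen O2 stands on the alkene carbon C6, which bears a methyl group and is doubly bonded to C4. C8 is a carbonyl carbon with a methyl group of its own. C4 bears a pyridine ring, joined through the ring carbon opposite the nitrogen, and is bonded on its other side to the ketone carbon C5. C5 holds the carbonyl oxygen O1 and a trifluoromethyl group. The chain O1, C5, C4, C6, O2 links the two oxygens between which C8 moves. In the same step O1-C5 drops to a single bond and C5-C4 rises to a double bond, while C4-C6 drops to a single bond and C6-O2 rises to a double bond. In the product O1 bears the acetyl group and stands on C5, now an alkene carbon, and O2 is a ketone oxygen on C6.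

A card (a summary in numbers, counted over reactions of one class) of this reaction's class rests on 36 reactions that we have computed ourselves; each is, as drawn, a 1,5-shift of an acyl group between the two oxygens of an enol ester of a 1,3-dicarbonyl compound; all of them start from an enol ester formed at the acetyl group of a 1,3-diketone or the formyl group of a 3-oxoaldehyde with an aryl or hetaryl group on the ketone carbon, on the shifting acyl carbon or on the middle carbon; in all they have 17 to 21 non-hydrogen atoms. All energies here are electronic, at ωB97M-V/def2-TZVP//B3LYP-D3(BJ)/def2-SVP in the gas phase, and a barrier is measured from the minimum at the reactant end of the path. The card's median barrier is 15.4 kcal/mol, and eight of ten of its barriers lie between 12.2 kcal/mol and 17.8 kcal/mol. On its own members, one left out at a time, the card's estimate errs by 1.8 kcal/mol on the mean and stays within two kcal/mol for 58% of them. Estimated from the other members alone, this reaction's barrier is 15.3 kcal/mol. The calculation on this reaction itself puts the barrier at 15.5 kcal/mol. Of the card's barriers eight in ten fill a range, and this one lies inside it. Estimate and calculation lie 0.2 kcal/mol apart, the estimate too low; on the mean the card errs by 1.8 kcal/mol, so this miss is the smaller. At the saddle point, O1-C8 spans 1.68 Å to 1.78 Å over the card's middle eight tenths, is estimated at 1.75 Å and calculated at 1.77 Å; O2-C8 spans 1.68 Å to 1.78 Å over the card's middle eight tenths, is estimated at 1.76 Å and calculated at 1.78 Å.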